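How high is the barrier of the step `C=C/[CH:2]=[N+:5](/C)[O-:1].COC(=O)CC[C:9]#[CH:7]>>C=C[C@@H:2]1[N:5](C)[O:1][CH:7]=[C:9]1CCC(=O)OC`, and what number does each kind of energy give for it?

As drawn, C2 carries a vinyl group and is double-bonded to N5. N5 bears a methyl group and a formal positive charge, and it is joined to O1, which bears a formal negative charge. In the other molecule, C7 is the terminal alkyne carbon. Its neighbour C9 carries a chain of two methylene groups that ends in the methyl ester. The new bonds C2-C9 and O1-C7 form, and C2-N5 drops to a single bond. The product ring holds five atoms: C2, N5, O1, C7 and C9.

As drawn, from left to right, this step is a 1,3-dipolar cycloaddition of a nitrone to an alkyne.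

The forecaster reasoned that conjugation with the vinyl group would make the nitrone a slightly more reluctant dipole. The forecaster judged the alkyne to be essentially unactivated. It expected the loss of that conjugation to add to the barrier. The meeting of the vinyl-bearing C2 with the substituted C9 should add a little as well. For the overall change, the forecaster reasoned that two pi bonds would be traded for two new sigma bonds and a ring double bond. It expected a strongly exothermic step because the alkyne would become an alkene within a ring. The lost vinyl conjugation should temper that slightly.

To put numbers on the step: energies are given in electronic energy at ωB97M-V/def2-TZVP//B3LYP-D3(BJ)/def2-SVP in the gas phase and a barrier is counted from the separated molecules, unless something else is named.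

The calculation puts the saddle point at a 14.3 kcal/mol barrier above the separated molecules, in electronic energy at ωB97M-V/def2-TZVP//B3LYP-D3(BJ)/def2-SVP in the gas phase. On this barrier, the blind forecast of 21.0 kcal/mol for the barrier in electronic energy above the separated molecules at ωB97M-V/def2-TZVP//B3LYP-D3(BJ)/def2-SVP in the gas phase was 6.7 kcal/mol too high.

The first correction gives a 15.9 kcal/mol barrier above the separated molecules, in electronic energy with zero-point energy at ωB97M-V/def2-TZVP//B3LYP-D3(BJ)/def2-SVP in the gas phase.

The enthalpy of activation is the heat content of the saddle point minus that of the separated reactants, which adds vibrational and thermal terms to the bare electronic difference.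

Next comes a 15.1 kcal/mol barrier above the separated molecules, in enthalpy at ωB97M-V/def2-TZVP//B3LYP-D3(BJ)/def2-SVP in the gas phase.

The step to free energy brings a 29.5 kcal/mol barrier above the separated molecules, in free energy (harmonic, 1 atm) at ωB97M-V/def2-TZVP//B3LYP-D3(BJ)/def2-SVP in the gas phase. Treating the low modes separately yields a 30.1 kcal/mol barrier above the separated molecules, in free energy (low modes after Grimme, 1 atm) at ωB97M-V/def2-TZVP//B3LYP-D3(BJ)/def2-SVP in the gas phase.

A change of standard state gives a 27.6 kcal/mol barrier above the separated molecules, in free energy (harmonic, 1 M) at ωB97M-V/def2-TZVP//B3LYP-D3(BJ)/def2-SVP in the gas phase. With both changes in place, the saddle point stands at a 28.2 kcal/mol barrier above the separated molecules, in free energy (low modes after Grimme, 1 M) at ωB97M-V/def2-TZVP//B3LYP-D3(BJ)/def2-SVP in the gas phase.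

The path has a -37.4 kcal/mol reaction energy between the minima at the two ends of the path, in electronic energy at ωB97M-V/def2-TZVP//B3LYP-D3(BJ)/def2-SVP in the gas phase. It also carries a -32.3 kcal/mol reaction energy between the minima at the two ends of the path, in electronic energy at B3LYP-D3(BJ)/def2-SVP in the gas phase. The step shows a -45.7 kcal/mol reaction energy between the separate, relaxed molecules of the two sides, in electronic energy at ωB97M-V/def2-TZVP//B3LYP-D3(BJ)/def2-SVP in the gas phase. The blind forecast of -36.0 kcal/mol for the reaction energy in electronic energy between the separate, relaxed molecules of the two sides at ωB97M-V/def2-TZVP//B3LYP-D3(BJ)/def2-SVP in the gas phase was 9.7 kcal/mol too high.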